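A: Begin with what the forecaster could see. It had the drawn structures, the list of changing bonds, the level and the medium. It saw no number of the calculation.

B: What do the structures themselves say?

A: The reactant is `C[CH:7]([OH:1])[O:2][C:4](=O)O`. C7 bears a methyl group, the hydroxyl oxygen O1 and the bridging oxygen O2. O2 links C7 to C4, the carbon that also carries a carbonyl oxygen and a further hydroxyl group. The products are `C[CH:7]=[O:2]` and `O=[C:4](O)[OH:1]`. C4-O1 forms. C4-O2 breaks, and C7-O1 breaks. The hydrogen on O1 stays on O1.

B: And the ring?

A: C4, O2, C7 and O1 are the reacting atoms, and they make a ring of four atoms at the transition state.

B: How did the forecaster get from there to a barrier?

A: The forecaster reasoned that an oxygen shift through four centres would be geometrically and orbitally unfavourable. It thought that the carbonyl and the hydroxyl group on C4 should help O1 to attach there. The forecaster argued that the methyl group on C7 would stabilise the growing aldehyde carbon. These effects were expected to pull the barrier down from that of a bare shift of this kind.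

B: And the place of the saddle point?

A: The forecaster judged that the balance of bonds lost and made should leave the step close to thermoneutral. A transition state in the middle of the path was therefore expected. Both breaking bonds were expected to be stretched, and C7-O1 was expected to be the longer of the two.

B: Then the geometry. Where does C4-O2 start?

A: The optimised reactant has C4-O2 measuring 1.34 Å at the reactant end of the path. The saddle point shows C4-O2 measuring 1.78 Å at the transition state. On that distance, the forecast of 1.90 Å for C4-O2 came out 0.12 Å too long, which counts as a hit.

B: What about the other breaking bond?

A: Its starting value is found as C7-O1 measuring 1.38 Å at the reactant end of the path, and on top of the path there is C7-O1 measuring 1.72 Å at the transition state. The forecast of 1.95 Å for C7-O1 came out 0.23 Å too long. The guess that C7-O1 would be the longer breaking bond does not hold: C4-O2 is the longer at the transition state.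

B: How far have the bonds come? State the convention.

A: Here charges are IAO charges and bond orders are Wiberg bond orders in the IAO basis, at B3LYP-D3(BJ)/def2-SVP. In these terms the three forming and breaking bonds have made 55% of their change in bond order on average at the transition state. As to where the saddle point lies: the blind forecast that the transition state would be central holds: this is a central transition state.

B: How high is it?

A: For the energies, barriers are counted from the minimum at the reactant end of the path; unless something else is named they are given in electronic energy, in the gas phase, at ωB97M-V/def2-TZVP//B3LYP-D3(BJ)/def2-SVP. The climb comes out as a barrier in electronic energy above the minimum at the reactant end of the path at ωB97M-V/def2-TZVP//B3LYP-D3(BJ)/def2-SVP in the gas phase that comes to 53.8 kcal/mol. Against this value, the blind forecast of 40.0 kcal/mol for the barrier in electronic energy above the minimum at the reactant end of the path at ωB97M-V/def2-TZVP//B3LYP-D3(BJ)/def2-SVP in the gas phase came out 13.8 kcal/mol too low.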